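`CC[N:7]=[N+:9]=[N-:5].c1cncc(C[C:2]#[CH:4])c1>>CC[n:7]1[n:9][n:5][cH:4][c:2]1Cc1cccnc1`

`CC[N:7]=[N+:9]=[N-:5].CC(=O)OCC[C:2]#[CH:4]>>CC[n:7]1[n:9][n:5][cH:4][c:2]1CCOC(C)=O`

One class holds both reactions shown: taken from left to right as drawn, either one is a 1,3-dipolar cycloaddition of an azide to an alkyne.

Same in both: the left-hand side holds the azide with an ethyl group on N7, its chain running N7, N9, N5, with a formal plus charge on N9 and a formal minus charge on N5, and a terminal alkyne, C2 triple-bonded to C4, with hydrogen on C4. The right-hand side of each is a single molecule with a five-membered ring of three nitrogens and two carbons. Going round the ring: N7, N9, N5, C4, C2, and back to N7. New on the right: N7-C2 forms and N5-C4 forms, two bonds that the left-hand side does not have. Gone on the right: the triple bond C2-C4, now a ring bond, and the formal charges on N9 and N5. No bonded pair of atoms on the left comes apart. One group differs: a 3-pyridyl group in the 3-pyridyl member, an acetoxymethyl group in the acetoxymethyl member. On both sides of each reaction it stands on the methylene carbon bonded to C2, so that one carbon lies between the group and C2.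

Two reaction energies within 1.0 kcal/mol of each other are too close to call; otherwise the more negative one is named as the lower; a reaction energy is, for both members, the difference between the separate, relaxed molecules of the two sides, left-hand side subtracted from right-hand side; structures are not part of the comparison: reactants and products are those optimised at B3LYP-D3(BJ)/def2-SVP for both levels; only the level changes; the reaction energies stay electronic and in the gas phase.

The reaction energies at M06-2X/def2-TZVP are -74.6 kcal/mol (the 3-pyridyl member) and -73.5 kcal/mol (the acetoxymethyl member): the 3-pyridyl member is lower in reaction energy by 1.1 kcal/mol.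

At ωB97M-V/def2-TZVP the 3-pyridyl member shows a reaction energy of -77.9 kcal/mol, the acetoxymethyl member one of -76.9 kcal/mol, 1.0 kcal/mol from each other: no lower member is named.

Run the acetoxymethyl member's reaction forwards and the 3-pyridyl member's backwards, on paper: the energy of that exchange is the acetoxymethyl member's reaction energy less the 3-pyridyl member's.

On going from M06-2X/def2-TZVP to ωB97M-V/def2-TZVP the reaction energy of the 3-pyridyl member shifts by -3.3 kcal/mol, the one of the acetoxymethyl member by -3.4 kcal/mol: the difference goes from +1.1 kcal/mol to +1.0 kcal/mol, a change of 0.1 kcal/mol.

From 327 reactions of this class 420 pairs were formed and counted: this change of level shifts a reaction energy by 3.4 kcal/mol and the difference within a pair by 0.2 kcal/mol, median sizes; in eight pairs out of ten the difference changes by at most 0.4 kcal/mol; 291 pairs can be ranked at M06-2X/def2-TZVP, and at ωB97M-V/def2-TZVP the ranking is unchanged in 268, reversed in none and lost, as too close, in 23; that count includes this pair.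

If a further pair from the class is to be judged, the difference at ωB97M-V/def2-TZVP can be put equal to the one at M06-2X/def2-TZVP, a rule that is off by 0.4 kcal/mol or less eight times out of ten; the lower member stays the lower in 268 of 291 pairs that can be ranked; one reaction energy alone shifts by 3.4 kcal/mol in the median, at least double the 0.2 kcal/mol of a difference; what is measured is the change of level, not the error of either level.

In this pair the difference changes by 0.1 kcal/mol, within the rule's 0.4 kcal/mol; the ranking that can be given at M06-2X/def2-TZVP, with the 3-pyridyl member lower, is too close to call at ωB97M-V/def2-TZVP.

How often such an estimate holds was counted on some computed cases of the class; for further cases it may hold less often.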